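I start with the drawing: `C/[CH:5]=[CH:1]/[CH-:2][N+:8]#[C:6]c1ccccc1Cl>>C[C@@H:5]1[CH:1]=[CH:2][N:8]=[C:6]1c1ccccc1Cl`. I read the groups first. C5 carries a methyl group and one hydrogen. C6 carries a phenyl ring with a chlorine on the carbon next to the point of attachment. Its other neighbour is N8, and that bond is drawn triple. N8 bears the positive formal charge, C2 the negative one. The atoms C5, C1, C2, N8 and C6 make up an open chain. In the product that chain is closed: the ring has five members, four carbons and one nitrogen.

As drawn, from left to right, this step is a 1,5-electrocyclisation of a C-vinyl nitrile ylide.

Now I list the changes. C6-C5 forms. C1-C5 drops to a single bond. C2-C1 rises to a double bond. C6-N8 is drawn triple on the left and double on the right. That settles the drawing. The open questions concern the transition state. How long is the new bond there? How far has it come?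

Length first. The optimised structure has C6-C5 at 2.42 Å at the transition state. Against that stands C6-C5 at 1.52 Å at the product end of the path.

I need a measure of bonding now. The bond orders are of Wiberg's kind, in the IAO basis and the charges are IAO charges, at B3LYP-D3(BJ)/def2-SVP. The new bond shows a bond order of 0.31 for C6-C5 at the transition state. C6-C5 stands at 25% of its change in bond order. I place the structure on the path: the saddle point is early.

I check the neighbouring bonds next. Along the carbons, the structure has a bond order of 1.36 for C2-C1 at the transition state and a bond order of 1.52 for C1-C5. Around the nitrogen, it has a bond order of 1.85 for C6-N8 and a bond order of 1.39 for C2-N8.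

Does charge gather at either end of the new bond? For C6, the calculation has a charge of -0.05 e on C6 at the reactant end of the path and a charge of 0.00 e on C6 at the transition state. For C5, there is a charge of -0.13 e on C5 at the reactant end of the path and a charge of -0.14 e on C5 at the transition state.

Does the path pause anywhere on the way to the ring? The path runs in one stage.

Now I want the height. What follows is electronic energy at M06-2X/def2-TZVP on geometries from B3LYP-D3(BJ)/def2-SVP in the gas phase, with each barrier counted from the minimum at the reactant end of the path, wherever nothing else is named. The calculation gives a 12.6 kcal/mol barrier in electronic energy above the minimum at the reactant end of the path at M06-2X/def2-TZVP//B3LYP-D3(BJ)/def2-SVP in the gas phase.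

Where does the step end? It ends with a -44.2 kcal/mol reaction energy in electronic energy between the minima at the two ends of the path at M06-2X/def2-TZVP//B3LYP-D3(BJ)/def2-SVP in the gas phase.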